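Start with what the forecaster had. It could see the structures, the bonds that change, the level and the medium; it could see no number of the calculation. You get the same view. Here is the step as drawn: `c1(cc(OC[C@H]2NCCC2)cn[c:7]1[Cl:9])/C=C/c1cc(Br)ncc1.c1[n-:3]ccc1>>[Cl-:9].N1[C@H](COc2cn[c:7](c(c2)/C=C/c2cc(ncc2)Br)-[n:3]2cccc2)CCC1`. The substrate carries Cl9 on the ring carbon C7, and the pyrrolide carries its negative charge on N3. C7-N3 forms and Cl9-C7 breaks, and chloride is released. The step is an attack of an anionic nucleophile at a halogen-bearing aromatic carbon.

What can you reason from the structures alone? The forecaster reasoned that the ring nitrogen next to C7 could hold much of the incoming negative charge. It judged the pyrrolide a delocalised and fairly weak nucleophile. The forecaster expected little help from the neighbouring groups. It reasoned that the alkoxy group para to C7 would donate electron density into the positions that would have to accept charge. The pyridylvinyl group ortho to C7 should delocalise only a little charge and would have to twist as the pyrrole ring arrived. The forecaster argued that a naked anion would bind strongly to the substrate. It expected part of that binding to be given up before the attack on C7, and it expected that cost to enter the barrier.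

And the two bonds at the transition state? The forecaster reasoned that a stabilised nucleophile would need substantial bond formation before chloride left. It expected C7-N3 to remain clearly longer than a finished bond. It expected Cl9-C7 to be clearly stretched.

Now to the numbers. Barriers count from the partners' complex, in gas-phase electronic energy. A neural network potential named OrbMol v2 supplied both energies and geometries.

What is the barrier? The calculation arrives at a barrier of 27.0 kcal/mol. The blind guess of 20.0 kcal/mol for the barrier lay 7.0 kcal/mol too low. For the two sides of the step, you get a reaction energy of -18.2 kcal/mol from the first minimum to the last, with the products together as one complex. Just one starting conformer and arrangement of the partners was followed.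

Next, the electrons and the bonds at the transition state. The charges and the Wiberg bond orders come from GFN2-xTB. Which way has charge moved between the two partners? The pyrrolide has given up electron density at the saddle point, and the substrate has taken up electron density at the saddle point.

Turn to C7-N3, the new bond. In the product you find a C7-N3 separation of 1.41 Å at the end of the path. The optimised saddle point has a C7-N3 separation of 2.06 Å in the transition structure and a bond order of 0.37 for C7-N3. The guess of 1.80 Å for C7-N3 lay 0.26 Å too short.

Now Cl9-C7, the bond that breaks. In the reactant you find a Cl9-C7 distance of 1.76 Å in the path's first minimum. The saddle point shows a Cl9-C7 separation of 1.77 Å in the transition state and a bond order of 0.93 for Cl9-C7. The forecast of 2.15 Å for Cl9-C7 ended up 0.38 Å too long. The potential stands in for ωB97M-V in def2-TZVPD. To match DFT on like steps, the energy of the saddle point was lowered by three tenths of a kcal/mol.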